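Start with the groups on and next to the reacting atoms, and read them off the step as drawn: `FC(F)(F)[C:8]1=[C:2](C(F)(F)F)[C@:3]2(c3ccccc3Cl)O[C@H:6]1[CH:9]=[CH:1]2>>FC(F)(F)[c:8]1[c:2](C(F)(F)F)[c:3](-c2ccccc2Cl)o[cH:6]1.[CH:1]#[CH:9]`. The step drawn here, read from left to right, is a retro-Diels-Alder loss of an alkyne from a 7-oxanorbornadiene to a furan. What sits at C3? You find a phenyl ring there, with chlorine on the ring carbon next to the point of attachment, and you find the bridging oxygen. C6, the other bridgehead, carries one hydrogen and is bonded to that oxygen too. Next door, C2 and C8 each bear a trifluoromethyl group, and C9 and C1 each bear one hydrogen. What, then, is the reactant? It is the bicycle `FC(F)(F)[C:8]1=[C:2](C(F)(F)F)[C@@:3]2(c3ccccc3Cl)[CH:1]=[CH:9][C@@H:6]1O2`, in which three bridges link C3 and C6: the oxygen, the C2-C8 double bond and the C9-C1 double bond. And what stands on the other side? You have two molecules: the furan `FC(F)(F)[c:8]1[cH:6]o[c:3](-c2ccccc2Cl)[c:2]1C(F)(F)F`, whose five-membered ring consists of four carbons and one oxygen, and `[CH:1]#[CH:9]`, ethyne, the bare two-carbon alkyne. Which bonds are gone? C3-C1 breaks and C6-C9 breaks, and these are the two bonds that tie the C1 and C9 pair to the bicycle. Which bonds are new? No new bond joins atoms that were apart in the reactant; the change lies between neighbours. With the furan drawn in alternating bonds, C3-C2 rises to a double bond, C8-C6 rises to a double bond, and C2-C8 drops to a single bond. C9-C1 is the triple bond of the alkyne. A reaction energy is the difference between the separate, relaxed molecules of the two sides; both levels are run on one set of geometries, from B3LYP-D3(BJ)/def2-SVP; all energies are electronic energies in the gas phase. This step's reaction energy is 13.3 kcal/mol at B3LYP-D3(BJ)/def2-SVP and 7.2 kcal/mol at B3LYP-D3(BJ)/def2-TZVP: the reaction energy shifts by -6.1 kcal/mol. Among the 242 steps counted for this class, the shift has its median at -4.5 kcal/mol; -6.1 kcal/mol to -3.8 kcal/mol holds eight of ten; this step is among those counted and lies at the lower end of that span. For a further step of this class, take 4.5 kcal/mol off its reaction energy at B3LYP-D3(BJ)/def2-SVP to estimate the one at B3LYP-D3(BJ)/def2-TZVP, with a margin of 1.6 kcal/mol (how far the span above reaches from its median); that margin is on the change of level alone. Worked on this step, 13.3 kcal/mol less 4.5 kcal/mol makes 8.8 kcal/mol; the value computed at B3LYP-D3(BJ)/def2-TZVP is 7.2 kcal/mol, 1.6 kcal/mol away, inside the margin. B3LYP-D3(BJ)/def2-TZVP puts this step's reaction energy too low: on the same geometries ωB97M-V/def2-TZVP gives +14.2 kcal/mol.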